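Acetaldehyde `CC=O` and the enamine `CC(C)=CN` combine to give one molecule: `C[CH:1]=[O:4].C[C:5](C)=[CH:2]N>>C[CH:1]1[O:4][C:5](C)(C)[CH:2]1N`. How high is the barrier, and what kind of transition state is this? The answer is wanted in the following convention. The RGD1 data set gives the saddle point and the energies: electronic energies at B3LYP-D3/TZVP in the gas phase, each side as the set optimised it, each molecule on its own. Ours, on the set's geometries, are the bond orders (Wiberg, IAO basis) and the IAO charges, at B3LYP-D3(BJ)/def2-SVP. The set assigned the saddle point to this reaction with a trained classifier, and it reports no path followed from it at a DFT level.

Which bonds change? In the reactants C1 is double-bonded to O4, and C5 is double-bonded to C2. C5 carries two methyl groups, and C2 carries the amino group. In the product C1, O4, C5 and C2 are the members of an oxetane ring. Two new bonds appear, C2-C1 forms and C5-O4 forms. C5-C2 drops to a single bond, and C1-O4 drops to a single bond as well.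

Which atoms bond to which? The amino-bearing carbon C2 is joined to the carbonyl carbon C1, and the dimethyl-bearing carbon C5 is joined to the oxygen O4. At the saddle point the reacting atoms form a ring of four atoms.

How close are the partners in that ring? The optimised saddle point has C2-C1 at 1.72 Å and C5-O4 at 2.31 Å at the transition state.

Which of the two new bonds has come further there? In bond order, the bond order of C5-O4 at the transition state, 0.30, is smaller than that of C2-C1, 0.69. As shares of the whole change, C2-C1 stands at 72% of its change in bond order at the transition state, and C5-O4 stands at 33% of its change in bond order.

What has become of the two double bonds in the same picture? The calculation finds a bond order of 1.12 for C5-C2 and a bond order of 1.22 for C1-O4.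

Where does that place the transition state between reactants and product? On the forming bonds, the two forming bonds have made 52% of their change in bond order on average, and this is a central transition state.

How high is the climb? For this four-membered saddle point the computed result is a barrier of 49.9 kcal/mol above the separate reactants.

How do the two sides compare in energy? The balance of the step comes out as a reaction energy of -1.7 kcal/mol. For the back reaction, the opening of the oxetane, the set gives a reverse barrier above the product that comes to 51.6 kcal/mol.

In short: a barrier of 49.9 kcal/mol above the separate reactants at B3LYP-D3/TZVP; a central transition state.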